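`O=[C:4]=[CH:3]Br.COC(=O)[CH:1]=[O:6]`

Bromine and one hydrogen sit on C3 of `O=[C:4]=[CH:3]Br`, and C3 is double-bonded to C4, which carries nothing else but its own oxygen, also by a double bond. The partner `COC(=O)[CH:1]=[O:6]` has C1 as its aldehyde carbon: C1 bears one hydrogen and the methyl ester group, and it is double-bonded to O6. The ester group stands directly on the carbon that carries O6, and the bromine stands directly on the carbon next to C4.

Which atoms join? The product as drawn answers that: `COC(=O)[C@@H:1]1[C@H:3](Br)[C:4](=O)[O:6]1`. It is a four-membered ring of three carbons and one oxygen, a beta-lactone, with the atoms running O6, C4, C3, C1 and back to O6. C3-C1 is a new bond between the two carbons that carry the substituents, and C4-O6 is a new bond that ties the former aldehyde oxygen to the former ketene carbon. In the same step, C3-C4 drops to a single bond and C1-O6 drops to a single bond.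

What becomes of each atom? C3 keeps its bromine and its hydrogen and ends with four single bonds. C1 keeps its hydrogen and its ester group and also ends with four single bonds. O6, once held by C1 alone, now links C1 and C4 as the ring oxygen. C4 keeps the double bond to its own oxygen, which stands outside the ring as the lactone carbonyl, and single bonds join it to C3 and O6. Both C1 and C3 are stereocentres in the drawn product. Every atom of the two reactants appears in the product.

How high is the pass that leads to this ring?

Energies are electronic, at B3LYP-D3(BJ)/def2-SVP; the barrier is counted from the complex of the two partners; each number in a solvent rests on single points at the gas-phase geometries and is set against the gas phase; 0.5 kcal/mol or less counts as about the same. The calculation finds a barrier of 19.9 kcal/mol in the gas phase for this step. With the conductor-like model, acetonitrile lowers the barrier by 0.2 kcal/mol; toluene lowers it by 0.1 kcal/mol: both count as about the same as in the gas phase. With SMD, acetonitrile lowers the barrier by 1.1 kcal/mol; toluene lowers it by 0.8 kcal/mol. Between the conductor-like model and SMD the barrier differs most for acetonitrile: by 0.9 kcal/mol, SMD's being the lower.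

Now the four atoms at which the bonds change.

The charges are IAO charges. The labelled atoms are C1, the aldehyde carbon that bears the ester group, O6, its oxygen, C3, the carbon that bears bromine, and C4, the ketene carbon next to it; C3-C1 forms, C4-O6 forms, C3-C4 drops to a single bond and C1-O6 drops to a single bond. The labelled atoms bear about as much charge, whatever its sign, at the transition state as at the reactant end of the path. Take 100 steps computed alike whose labelled atoms bear about as much charge, signs aside, at the transition state: acetonitrile in the conductor-like model lowers the barrier in 54 of them, leaves it about the same in 33 and raises it in 13; this step is among the 33 with about the same barrier; in SMD acetonitrile lowers this step's barrier.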